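In the reactant `C=[C:5](N)/[C:4]([OH:9])=[CH:6]/C(=O)O`, C4 carries the hydroxyl oxygen O9 and is drawn with a double bond to C6. C6 bears one hydrogen and the carboxylic acid group. C5, attached to C4, belongs to a vinyl unit: it has a double bond to a terminal methylene carbon and holds the amino group.

What does the product ask of these atoms? In `[H]/[O+:9]=[C-:4]\[CH:6](C(=O)O)[C:5](=C)N`, C5 with its methylene and amino groups sits on C6, which keeps the acid group and its hydrogen. C4 is left with two neighbours, O9 and C6. C5-C6 forms and C4-C5 breaks. C5, C4 and C6 make up a ring of three atoms at the transition state, and O9 stands outside it.

What would one expect from the drawings alone? The forecaster reasoned that the step gives up a conjugated alkene for a divalent carbon supported only by its hydroxyl group. It reasoned that the step should therefore cost a great deal of energy, and that the barrier should stand above that cost. The forecaster inferred that the transition state would be late, with a geometry close to the product. The forecaster pictured C5 bridging C4 and C6 with both partial bonds present at once and no intermediate. It concluded that the path would run in one stage, and that the two bond changes would happen together.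

Two conventions come before the numbers. For all that follows, energies are given in electronic energy at B3LYP-D3(BJ)/def2-SVP in the gas phase, unless something else is named, and a barrier is counted from the minimum at the reactant end of the path. For the bonds, the bond orders are of Wiberg's kind, in the IAO basis and the charges are IAO charges.

Where do the three carbons stand at the start of the stretch? In the calculation, 2% into the stretch of the path in which the bonds change, the electronic energy at B3LYP-D3(BJ)/def2-SVP in the gas phase stands at 49.8 kcal/mol above the minimum at the reactant end of the path; C5-C6 is 2.24 Å long (bond order 0.04), C4-C5 is 1.52 Å long (0.96).

How high is the top of the path? The saddle point corresponds to a barrier of 82.9 kcal/mol in electronic energy above the minimum at the reactant end of the path at B3LYP-D3(BJ)/def2-SVP in the gas phase. A single-point energy on the same geometry yields a barrier of 80.6 kcal/mol in electronic energy above the minimum at the reactant end of the path at ωB97M-V/def2-TZVP//B3LYP-D3(BJ)/def2-SVP in the gas phase. On the height, the blind forecast of 68.0 kcal/mol for the barrier in electronic energy above the minimum at the reactant end of the path at B3LYP-D3(BJ)/def2-SVP in the gas phase lies 14.9 kcal/mol under the calculated value.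

Where on the stretch does that top lie? Here the transition state lies at 54% of the stretch of the path in which the bonds change. As to its position: the blind forecast that the transition state would be late does not hold: judged by how far the bond changes have come, the transition state is central.

What do the two bonds to C5 look like there? The optimised saddle point shows that at the transition state, C5-C6 is further along than C4-C5. The midpoints of the two changes can be placed as well: C5-C6 is half changed at 43% of the stretch of the path in which the bonds change, and C4-C5 is half changed at 57% of that stretch. Regarding the sequence, the blind forecast that the two bonds would change together along the path has the numbers leaning against it: they put C5-C6 ahead of C4-C5, though not by enough on every measure for a firm call.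

Beyond the top, the thing to look at is the distance from C5 to each of its two partners, along with the energy. On the product side, 75% into the stretch of the path in which the bonds change, the electronic energy at B3LYP-D3(BJ)/def2-SVP in the gas phase stands at 75.5 kcal/mol above the minimum at the reactant end of the path; C5-C6 is 1.58 Å long (bond order 0.85), C4-C5 is 1.98 Å long (0.21).

Is there any resting place between the two ends? The blind forecast that the path would run in one stage holds: the path has a single stage.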